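Which way round does this alkyne add to the nitrone, and what does each orientation have to pass through on the way?

Let us take it slowly and begin with the drawings. The nitrone is `C/[N+:9]([O-:8])=[CH:5]/c1ccccc1Cl`. Its carbon end, C5, carries one hydrogen and a benzene ring with a chlorine on the ring carbon next to the point of attachment. C5 is double-bonded to N9, and N9 carries a methyl group and the oxygen O8. O8 bears the negative charge and N9 the positive one. The alkyne is `FC(F)(F)OC[C:6]#[CH:4]`. Its triple bond joins C4 and C6. C4 carries only a hydrogen, and C6 carries a methylene group that leads through an oxygen to a trifluoromethyl group.

Now the fork. The nitrone offers two ends, C5 and O8, and the alkyne offers two ends, C4 and C6. That gives two ways to pair them. On the substituted carbon at oxygen path, drawn as `C/[N+:9]([O-:8])=[CH:5]/c1ccccc1Cl.FC(F)(F)OC[C:6]#[CH:4]>>C[N:9]1[O:8][C:6](COC(F)(F)F)=[CH:4][C@H:5]1c1ccccc1Cl`, C5-C4 forms and O8-C6 forms. On the substituted carbon at carbon path, drawn as `C/[N+:9]([O-:8])=[CH:5]/c1ccccc1Cl.FC(F)(F)OC[C:6]#[CH:4]>>C[N:9]1[O:8][CH:4]=[C:6](COC(F)(F)F)[C@H:5]1c1ccccc1Cl`, C5-C6 forms and O8-C4 forms. On either path C5-N9 drops to a single bond, C4-C6 drops from a triple to a double bond, and a ring of five atoms closes through C5, C4, C6, O8 and N9. The two products differ in which ring carbon carries the trifluoromethoxymethyl group: the one bonded to O8 or the one bonded to C5.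

What would one expect from these structures alone? The forecaster reasoned that the alkyne's larger frontier-orbital coefficient would sit on C4. It reasoned that the controlling interaction would put C5 on C4 and O8 on C6. The forecaster thought that C5 with its chlorinated ring would leave little room for C6 and its arm. The forecaster thought that the small O8 could take the substituted carbon easily. The forecaster expected that the substituted carbon at oxygen path would have the lower barrier, and that the gap would be of the size usual for such a split.

What follows is electronic energy at ωB97M-V/def2-TZVP on geometries from B3LYP-D3(BJ)/def2-SVP in the gas phase, with each barrier counted from the separated molecules, wherever nothing else is named. As for the two barriers, the blind forecast that the substituted carbon at oxygen path would have the lower barrier holds: the barrier in electronic energy above the separated molecules at ωB97M-V/def2-TZVP//B3LYP-D3(BJ)/def2-SVP in the gas phase on the substituted carbon at oxygen path, 10.5 kcal/mol, is lower than that on the substituted carbon at carbon path, 12.2 kcal/mol. Between the two paths, the barrier in electronic energy above the separated molecules at ωB97M-V/def2-TZVP//B3LYP-D3(BJ)/def2-SVP in the gas phase of the substituted carbon at carbon path lies 1.7 kcal/mol above that of the substituted carbon at oxygen path. The blind forecast of 2.5 kcal/mol for the gap by which the substituted carbon at oxygen path would lie below the other, both barriers taken in electronic energy above the separated molecules at ωB97M-V/def2-TZVP//B3LYP-D3(BJ)/def2-SVP in the gas phase, came out 0.8 kcal/mol too large, which counts as a hit. The substituted carbon at oxygen path is favoured over the substituted carbon at carbon path, of the paths computed.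

Where do the two products stand? The reaction energy in electronic energy between the separate, relaxed molecules of the two sides at ωB97M-V/def2-TZVP//B3LYP-D3(BJ)/def2-SVP in the gas phase on the substituted carbon at oxygen path, -50.7 kcal/mol, and that on the substituted carbon at carbon path, -50.7 kcal/mol, are about the same.

Next, look at the structures at the top of each barrier. Charges are IAO charges and bond orders are Wiberg bond orders in the IAO basis, at B3LYP-D3(BJ)/def2-SVP. At each transition state the reacting atoms form a ring of five atoms. The calculation finds 2.15 Å for C5-C4 and 2.10 Å for O8-C6 at the transition state of the substituted carbon at oxygen path. The other path comes with 2.28 Å for C5-C6 and 1.98 Å for O8-C4 at the transition state of the substituted carbon at carbon path. On the balance within that second structure, O8-C4 and C5-C6 are about equally far along at the transition state of the substituted carbon at carbon path. As for the position along the path, the transition state is early in both paths.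

Charges are the last thing to compare, atom by atom. Start at the nitrone end. The charge on C5 at the transition state of the substituted carbon at oxygen path, -0.03 e, and that at the transition state of the substituted carbon at carbon path, -0.04 e, are about the same. The charge on O8 at the transition state of the substituted carbon at carbon path, -0.40 e, is more positive than that at the transition state of the substituted carbon at oxygen path, -0.44 e.

The alkyne carbons come next. Keep the labels in mind: C4 bonds to C5 on one path and to O8 on the other. The optimised structure has C4 with a charge of -0.25 e at the transition state of the substituted carbon at oxygen path and C6 with a charge of 0.01 e. The other transition state has C6 with a charge of -0.13 e at the transition state of the substituted carbon at carbon path and C4 with a charge of -0.12 e.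

Finally, the pair of barriers from the method that supplied the geometries. The barrier in electronic energy above the separated molecules at B3LYP-D3(BJ)/def2-SVP in the gas phase on the substituted carbon at oxygen path, 6.7 kcal/mol, and that on the substituted carbon at carbon path, 6.9 kcal/mol, are about the same.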